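Question: for the addition of propane to `C#CC1(C)[C-]=[O+]1`, how high is the barrier, and how far have the changing bonds come at the saddle point?

The forecaster could see the drawn structures, the bonds that change, and nothing that a calculation supplies. The whole step is `C#CC1(C)[C-:6]=[O+:1]1.C[CH2:2]C>>C#CC1(C)[CH:6]([CH:2](C)C)[O:1]1`. The reactant `C#CC1(C)[C-:6]=[O+:1]1` has a three-membered ring in which C6 carries a formal negative charge and O1 a formal positive one. The ring carbon next to them bears a methyl group and an ethynyl group. The other reactant is `C[CH2:2]C`, whose middle carbon C2 holds H2. In the product `C#CC1(C)[CH:6]([CH:2](C)C)[O:1]1`, C6 is bonded to both the former H2 and C2. C6-H2 forms, C6-C2 forms, and C2-H2 breaks. The three reacting atoms make up a ring of three at the transition state.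

The forecaster reasoned that C6 is a singlet carbene carbon that inserts into the bond between C2 and H2. It expected a strong release of energy, because a reactive carbene carbon would become a saturated carbon with two new single bonds. The forecaster concluded that the transition state should therefore look like the reactants. On the barrier, the forecaster argued that lone-pair donation from O1 would make C6 a weaker electrophile, so that the insertion should cost some energy. The forecaster thought that the small ring would work the other way and keep C6 reactive. It also expected the secondary bond to H2 to be weak and hydridic, which should ease the attack. The forecaster pictured H2 leaning toward C6 with C2-H2 stretched by a distinct amount, and it expected the distance between C6 and C2 to remain long.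

The RGD1 data set reports no path followed from this saddle point at a DFT level; it assigned the saddle point to this reaction with a trained classifier. The saddle point and the energies are the set's: electronic energies at B3LYP-D3/TZVP in the gas phase, each side as the set optimised it, each molecule on its own. Ours, at B3LYP-D3(BJ)/def2-SVP on the set's geometries, are the bond orders (Wiberg, IAO basis) and the IAO charges.

The geometry comes before the energies. The optimised saddle point has C6-H2 at 1.11 Å at the transition state. For the breaking bond it shows C2-H2 at 1.62 Å. On that stretch: the forecast of 1.28 Å for C2-H2 came out 0.34 Å too short. The two carbon atoms stand with C6-C2 at 2.31 Å. The forecast of 2.45 Å for C6-C2 came out 0.14 Å too long, which counts as a hit.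

The bond orders say how much of each change is made at this geometry. C6-H2 stands at 85% of its change in bond order, and C2-H2 stands at 86% of its change in bond order. For the carbon-carbon bond, C6-C2 stands at 65% of its change in bond order. At the transition state, C6-C2 is less advanced than C6-H2. Averaged over the set, the three forming and breaking bonds have made 79% of their change in bond order on average at the transition state. As to where the saddle point lies between the two sides: the blind forecast that the transition state would be early does not hold: this is a late transition state.

Now the energies. In the calculation the step has a reaction energy of -58.7 kcal/mol. The way back meets an 89.0 kcal/mol reverse barrier above the product. In the forward direction the saddle point stands for a 30.3 kcal/mol barrier above the separate reactants. Concerning this height, the blind forecast of 10.0 kcal/mol for the barrier came out 20.3 kcal/mol too low.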